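`CC/[CH:7]=[N+:6](/C)[O-:8].COC(=O)C[C:2]#[CH:4]>>CC[C@@H:7]1[N:6](C)[O:8][C:2](CC(=O)OC)=[CH:4]1`

`CC/[CH:7]=[N+:6](/C)[O-:8].c1coc([C:2]#[CH:4])n1>>CC[C@H:7]1[N:6](C)[O:8][C:2](c2ncco2)=[CH:4]1`

One class holds both reactions shown: taken from left to right as drawn, either one is a 1,3-dipolar cycloaddition of a nitrone to an alkyne.

The single change between the two structures is the group on C2 of the alkyne: the (methoxycarbonyl)methyl group in the (methoxycarbonyl)methyl member, the oxazol-2-yl group in the oxazol-2-yl member. On the left-hand side of each reaction stand two separate molecules. One is the same nitrone in both members, with C7 double-bonded to N6, a positive formal charge on N6, and O8 on N6 with a negative formal charge. The other is a terminal alkyne, with C2 triple-bonded to C4 and a hydrogen on C4. On the right-hand side of each stands one molecule with a five-membered ring of O8, N6, C7, C4 and C2. It has two bonds that the left-hand side lacks: C7-C4 and O8-C2. C7-N6 drops to a single bond, C4-C2 is a double bond there, and the formal charges on N6 and O8 are gone. The changed group stands on C2 on both sides, an atom whose bonds change. In the oxazol-2-yl member a ring carbon of the group is bonded straight to C2. In the (methoxycarbonyl)methyl member a methylene carbon is bonded to C2, and the ester group sits one atom further off.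

For both members the reaction energy is taken between the separate, relaxed molecules of the two sides, right-hand side less left-hand side; lower means more negative or less positive, and a lower member is named only where the two differ by more than 1.0 kcal/mol; the structures of reactants and products were optimised once, at B3LYP-D3(BJ)/def2-SVP, and both levels use them; the four reaction energies are electronic energies, computed for the gas phase.

The reaction energies at B3LYP-D3(BJ)/def2-SVP are -52.1 kcal/mol (the (methoxycarbonyl)methyl member) and -50.9 kcal/mol (the oxazol-2-yl member): a difference of 1.2 kcal/mol, and the (methoxycarbonyl)methyl member lies lower.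

At B3LYP-D3(BJ)/def2-TZVP the reaction energy of the (methoxycarbonyl)methyl member is -44.4 kcal/mol and that of the oxazol-2-yl member -43.6 kcal/mol; with a difference of 0.8 kcal/mol no lower member is named.

The difference, the oxazol-2-yl member's reaction energy less the (methoxycarbonyl)methyl member's, is itself a reaction energy: that of a formal exchange, the oxazol-2-yl member's reaction run forwards and the (methoxycarbonyl)methyl member's run backwards.

Putting B3LYP-D3(BJ)/def2-TZVP in place of B3LYP-D3(BJ)/def2-SVP shifts the (methoxycarbonyl)methyl member's reaction energy by +7.7 kcal/mol and the oxazol-2-yl member's by +7.3 kcal/mol; the difference between the two changes by 0.4 kcal/mol, from +1.2 kcal/mol to +0.8 kcal/mol.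

In this class, where 482 pairs of 461 reactions are counted, one reaction energy shifts by 7.5 kcal/mol and a pair's difference by 0.6 kcal/mol (median sizes); in eight pairs out of ten the difference changes by 1.1 kcal/mol at most; 315 pairs can be ranked at B3LYP-D3(BJ)/def2-SVP, and at B3LYP-D3(BJ)/def2-TZVP the ranking is unchanged in 285, reversed in none and lost, as too close, in 30; the pairs counted for the class include this pair.

On a further pair from this class, take the difference as it stands at B3LYP-D3(BJ)/def2-SVP and use that value at B3LYP-D3(BJ)/def2-TZVP: eight pairs out of ten stay within 1.1 kcal/mol; the lower member stays the lower in 285 of 315 pairs that can be ranked; one reaction energy alone shifts by 7.5 kcal/mol in the median, at least double the 0.6 kcal/mol of a difference; agreement between the two settings is counted; the accuracy of either level is a separate matter.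

This pair: a change of 0.4 kcal/mol in the difference, within the 1.1 kcal/mol that covers eight pairs in ten; at B3LYP-D3(BJ)/def2-SVP the lower reaction energy belongs to the (methoxycarbonyl)methyl member; at B3LYP-D3(BJ)/def2-TZVP the call is too close.

How often such an estimate holds was counted on some computed cases of the class; for further cases it may hold less often.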